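`C[N:1]=[C:8]=O.N=[C:7]=[CH2:2]`

Student: If a paper quotes a barrier for this cycloaddition, how does that number depend on the level named beside it?

Tutor: Begin with the bonds. C8-C2 forms and N1-C7 forms; these are the two new bonds. N1 and C8 are the nitrogen and the central carbon of `C[N:1]=[C:8]=O`. C7 and C2 are the central carbon and the methylene end of `N=[C:7]=[CH2:2]`. As drawn, N1-C8 drops to a single bond, and C2-C7 drops to a single bond as well. The product `[H]/N=[C:7]1\[N:1](C)[C:8](=O)[CH2:2]1` keeps the carbonyl oxygen on C8 and the imine nitrogen on C7, both outside its four-membered ring. At the saddle point the reacting atoms N1, C8, C2 and C7 form a ring of four atoms.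

The saddle point and the minima on both sides of it were optimised at B3LYP-D3(BJ)/def2-SVP in the gas phase. Every other level is a single point on those structures. What does each change of level do to the barrier, and what does the dispersion term contribute? Before any energy, one convention: energies are given in electronic energy at B3LYP-D3(BJ)/def2-SVP in the gas phase, unless something else is named, and a barrier is counted from the separated molecules.

Take the dispersion term to begin with: at B3LYP-D3(BJ)/def2-SVP, in electronic energy, the D3(BJ) dispersion term lowers the barrier, counted from the separated molecules, by 4.1 kcal/mol. Then comes the next level in the series, where, set against B3LYP-D3(BJ)/def2-SVP, M06-2X/def2-TZVP//B3LYP-D3(BJ)/def2-SVP raises the barrier, counted from the separated molecules, by 2.4 kcal/mol, both in electronic energy in the gas phase. For the remaining level, set against B3LYP-D3(BJ)/def2-SVP, ωB97M-V/def2-TZVP//B3LYP-D3(BJ)/def2-SVP moves the barrier, counted from the separated molecules, by 0.9 kcal/mol, which counts as about the same, both in electronic energy in the gas phase.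

Now the barriers themselves, in the same order of levels. The starting value, on the geometry's own level, is a barrier of 24.1 kcal/mol in electronic energy above the separated molecules at B3LYP-D3(BJ)/def2-SVP in the gas phase. With the dispersion term left out, the computed value is a barrier of 28.2 kcal/mol in electronic energy above the separated molecules at B3LYP/def2-SVP//B3LYP-D3(BJ)/def2-SVP in the gas phase. The next single point yields a barrier of 26.5 kcal/mol in electronic energy above the separated molecules at M06-2X/def2-TZVP//B3LYP-D3(BJ)/def2-SVP in the gas phase. The remaining single point comes out as a barrier of 25.0 kcal/mol in electronic energy above the separated molecules at ωB97M-V/def2-TZVP//B3LYP-D3(BJ)/def2-SVP in the gas phase.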